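In `C=C/[CH:1]=[N+:8](/C)[CH2-:9].c1ccc([C:6]#[CH:7])nc1>>C=C[C@@H:1]1[N:8](C)[CH2:9][C:6](c2ccccn2)=[CH:7]1`, a vinyl group sits on C1 and a methyl group on N8, C9 is a methylene end, C6 carries a pyridine ring attached through the ring carbon beside its nitrogen, and C7 bears one hydrogen. As drawn, from left to right, this step is a 1,3-dipolar cycloaddition of an azomethine ylide to an alkyne. The ylide `C=C/[CH:1]=[N+:8](\[CH2-:9])C` is drawn with C1 doubly bonded to N8, a formal positive charge on N8 and a formal negative charge on C9. Its partner `[CH:7]#[C:6]c1ccccn1` is a pyridine bearing an ethynyl group, with C6 and C7 as the two carbons of the triple bond. The product `C=C[C@H:1]1[CH:7]=[C:6](c2ccccn2)[CH2:9][N:8]1C` carries no formal charges and is built on a five-membered ring of C1, N8, C9, C6 and C7. Two new bonds stand on the product side: C1-C7 forms between the vinyl-bearing carbon and the alkyne's hydrogen-bearing carbon, and C9-C6 forms between the methylene carbon and the pyridine-bearing carbon. C1-N8 drops to a single bond, and C7-C6 drops to a double bond. No pair of atoms bonded on the left is parted on the right. In the product, C1 is a stereocentre, drawn as one configuration, with the vinyl group, a hydrogen, N8 and C7 as its four substituents. Reaction energies are differences between the separate, relaxed molecules of the two sides; the energies are electronic, in the gas phase; both levels are run on one set of geometries, from B3LYP-D3(BJ)/def2-SVP. This step's reaction energy reads -79.6 kcal/mol at M06-2X/def2-TZVP and -85.7 kcal/mol at ωB97M-V/def2-TZVP: a shift of -6.1 kcal/mol. Among the 482 steps counted for this class, the median shift is -5.5 kcal/mol and eight of ten fall between -6.7 kcal/mol and -4.3 kcal/mol; this step is among those counted and lies inside that span. On a further step of the class, the reaction energy at ωB97M-V/def2-TZVP is estimated as the one at M06-2X/def2-TZVP less 5.5 kcal/mol, usually to within 1.2 kcal/mol, as far as that span reaches from the median; it is the shift's spread that the margin measures: how near either level comes to the true value is another matter. For this step the rule yields -79.6 kcal/mol less 5.5 kcal/mol, that is -85.1 kcal/mol, against -85.7 kcal/mol at ωB97M-V/def2-TZVP; the two values lie 0.6 kcal/mol apart, inside the margin.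

How often such an estimate holds was counted on some computed cases of the class; for further cases it may hold less often.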